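Look at the reactant with me, `C/[C:7](N)=[C:9](\N)C[C:5](=O)[OH:1]`, and read it as drawn. C7 and C9 are joined by a double bond. C7 carries a methyl group and an amino group; C9 carries an amino group and a methylene group. That methylene leads on to C5, the carbon of a carboxylic acid, which holds a carbonyl oxygen and the hydroxyl oxygen O1.

Now the product, `C[C:7](N)([OH:1])[C:9]1(N)C[C:5]1=O`. What has changed? The hydroxyl group has left the acid carbon: C5-O1 breaks. In the product it is bonded to an alkene carbon: C7-O1 forms. The acid carbon attaches itself to the other alkene carbon: C5-C9 forms. C9, the methylene carbon and C5 are then linked in a circle, so the product holds a ring of three carbons with a ketone in it. And C9-C7 drops to a single bond.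

Which atoms take part at the saddle point? C5, O1, C7 and C9, and there they form a ring of four atoms.

The saddle point and the minima on both sides of it were optimised at B3LYP-D3(BJ)/def2-SVP; every other level named below is a single point on those structures. You need one convention for what comes next: unless something else is named, an energy here is an electronic energy at B3LYP-D3(BJ)/def2-SVP in the gas phase, and a barrier is counted from the minimum at the reactant end of the path.

How high is the climb at the geometry's own level? The calculation gives a barrier of 77.7 kcal/mol in electronic energy above the minimum at the reactant end of the path at B3LYP-D3(BJ)/def2-SVP in the gas phase. And where does the path end? For the product side the calculation gives a 44.6 kcal/mol reaction energy in electronic energy between the minima at the two ends of the path at B3LYP-D3(BJ)/def2-SVP in the gas phase.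

How much does the number move when the level changes? Take the other two levels in turn. For the climb you now get a barrier of 80.0 kcal/mol in electronic energy above the minimum at the reactant end of the path at M06-2X/def2-TZVP//B3LYP-D3(BJ)/def2-SVP in the gas phase, and for the step as a whole a 41.7 kcal/mol reaction energy in electronic energy between the minima at the two ends of the path at M06-2X/def2-TZVP//B3LYP-D3(BJ)/def2-SVP in the gas phase. Set against the starting value, going from B3LYP-D3(BJ)/def2-SVP to M06-2X/def2-TZVP//B3LYP-D3(BJ)/def2-SVP, in electronic energy in the gas phase, raises the barrier, counted from the minimum at the reactant end of the path, by 2.4 kcal/mol.

What about the remaining level? Here the calculation yields a barrier of 77.3 kcal/mol in electronic energy above the minimum at the reactant end of the path at ωB97M-V/def2-TZVP//B3LYP-D3(BJ)/def2-SVP in the gas phase, along with a 41.4 kcal/mol reaction energy in electronic energy between the minima at the two ends of the path at ωB97M-V/def2-TZVP//B3LYP-D3(BJ)/def2-SVP in the gas phase. As for the shift, going from B3LYP-D3(BJ)/def2-SVP to ωB97M-V/def2-TZVP//B3LYP-D3(BJ)/def2-SVP, in electronic energy in the gas phase, moves the barrier, counted from the minimum at the reactant end of the path, by 0.3 kcal/mol, which counts as about the same.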